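Start with the groups on the reacting atoms, and read them off this drawing: `[H]/N=[C:7]1\[C:9](=C)[C:4](=O)[NH:6]1>>C=[C:9]=[C:4]=O.N=[C:7]=[NH:6]`. Sorted by what happens to the bonds, this step stands with steps that start from one molecule, from two public data sets, recomputed at one level, in which likewise a carbon-carbon bond breaks, a carbon-nitrogen bond breaks, a carbon-carbon single bond becomes a double bond and a carbon-nitrogen single bond becomes a double bond. The sorting looks at the changing bonds and at which of them share an atom, at nothing beyond in the molecule; the members hold up to 9 non-hydrogen atoms.

What do you see on the left? One molecule, built on a ring of four atoms: C4 is bonded to C9, C9 to C7, C7 to N6, and N6 to C4. Each ring atom carries something of its own. C4 is a carbonyl carbon, double-bonded to oxygen. Next to it, C9 bears a methylene group through a double bond and carries no hydrogen. C7 bears an imine group, whose nitrogen carries one hydrogen. N6 carries one hydrogen, and with the carbonyl at C4 it forms an amide link inside the ring.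

Which bonds change? Two ring bonds break, C7-C9 and N6-C4, and they lie on opposite sides of the ring. Of the other two ring bonds, C4-C9 rises to a double bond, and N6-C7 rises to a double bond. At the saddle point C4, C9, C7 and N6 form a ring of four atoms.

What do you have on the right? Two open-chain molecules. In one, C9 bears double bonds to the methylene carbon and to C4, and C4 bears double bonds to C9 and to oxygen. The other is a carbodiimide, with C7 between two nitrogens and a double bond to each.

One level throughout, B3LYP-D3(BJ)/def2-SVP, geometries and harmonic frequencies included; 298.15 K, an ideal gas at 1 atm; in this class one molecule passes through the saddle point; each barrier is taken from the minimum at the reactant end of the path. A free energy of activation holds more than the electronic barrier: the changes in zero-point energy and thermal enthalpy, and the entropy change times minus the temperature. A correction of -5.8 kcal/mol leads from this step's barrier of 68.8 kcal/mol in electronic energy to 63.0 kcal/mol in free energy. In the 77 steps counted for this class the median correction is -3.5 kcal/mol, four in five from -4.7 kcal/mol to -2.2 kcal/mol; this step's correction lies under that range. For a further step of the class: its electronic barrier less 3.5 kcal/mol, margin 1.3 kcal/mol: enough in at least four of five counted steps. On this step the rule predicts 65.3 kcal/mol, the calculation finds 63.0 kcal/mol, 2.3 kcal/mol away, outside the margin.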